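`C[C:3](C)=[CH:9][CH2:5][O:2][S@:1](=O)c1cccc(Cl)c1`

A ring of five atoms, S1, O2, C5, C9 and C3, carries the bond changes at the saddle point of the step `C[C:3](C)=[CH:9][CH2:5][O:2][S@:1](=O)c1cccc(Cl)c1>>C[C:3](C)([CH:9]=[CH2:5])[S:1](=O)(c1cccc(Cl)c1)=[O:2]`. In the reactant, S1 bears O2, a second oxygen and a chlorinated benzene ring. O2 is bonded to C5, C5 is bonded to C9, and C9 is joined by a double bond to C3, which holds two methyl groups. In the product, C3 holds the same two methyl groups, C9 and S1. The drawing calls for a new bond C3-S1, and C5-O2 breaks. C9-C5 rises to a double bond, O2-S1 rises to a double bond, and C3-C9 drops to a single bond. As drawn, from left to right, this step is a [2,3] rearrangement of an allyl sulfinate to an allyl sulfone.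

The saddle point and the minima on both sides were optimised at B3LYP-D3(BJ)/def2-SVP, and each further level here is a single point on those geometries. How high does the saddle point stand above the reactant? On which side of the reactant does the product lie? How far do the two answers differ from level to level?

The setting, unless another is named: electronic energy, B3LYP-D3(BJ)/def2-SVP, the gas phase, with a barrier measured from the reactant at its lowest located minimum. For the optimised structures, the calculation gives a barrier that comes to 35.7 kcal/mol in electronic energy above the reactant at its lowest located minimum at B3LYP-D3(BJ)/def2-SVP in the gas phase. The two ends of the step are separated by a reaction energy of 6.6 kcal/mol in electronic energy between the reactant and the product, each at its lowest located minimum at B3LYP-D3(BJ)/def2-SVP in the gas phase.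

The next single point keeps the basis set of the optimisation and leaves out the dispersion term. This calculation yields a barrier that comes to 32.9 kcal/mol in electronic energy above the reactant at its lowest located minimum at B3LYP/def2-SVP//B3LYP-D3(BJ)/def2-SVP in the gas phase. For the two ends of the step, it yields a reaction energy of 6.8 kcal/mol in electronic energy between the reactant and the product, each at its lowest located minimum at B3LYP/def2-SVP//B3LYP-D3(BJ)/def2-SVP in the gas phase. What part does the dispersion term play in the barrier? At B3LYP-D3(BJ)/def2-SVP, in electronic energy, the D3(BJ) dispersion term raises the barrier, counted from the reactant at its lowest located minimum, by 2.8 kcal/mol.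

Another basis set comes next, still with the dispersion term left out. The saddle point now stands at a barrier that comes to 31.2 kcal/mol in electronic energy above the reactant at its lowest located minimum at B3LYP/6-31G(d)//B3LYP-D3(BJ)/def2-SVP in the gas phase. Beside it stands a reaction energy of 3.2 kcal/mol in electronic energy between the reactant and the product, each at its lowest located minimum at B3LYP/6-31G(d)//B3LYP-D3(BJ)/def2-SVP in the gas phase. In electronic energy in the gas phase, the change from B3LYP-D3(BJ)/def2-SVP to B3LYP/6-31G(d)//B3LYP-D3(BJ)/def2-SVP lowers the barrier, counted from the reactant at its lowest located minimum, by 4.5 kcal/mol.

The dispersion term returns in the following single point, with a third basis set. Here the saddle point comes out with a barrier that comes to 28.7 kcal/mol in electronic energy above the reactant at its lowest located minimum at B3LYP-D3(BJ)/def2-TZVP//B3LYP-D3(BJ)/def2-SVP in the gas phase. The two ends of the step now show a reaction energy of -6.6 kcal/mol in electronic energy between the reactant and the product, each at its lowest located minimum at B3LYP-D3(BJ)/def2-TZVP//B3LYP-D3(BJ)/def2-SVP in the gas phase. In electronic energy in the gas phase, the change from B3LYP-D3(BJ)/def2-SVP to B3LYP-D3(BJ)/def2-TZVP//B3LYP-D3(BJ)/def2-SVP lowers the barrier, counted from the reactant at its lowest located minimum, by 7.0 kcal/mol.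

The series closes with a different density functional on that third basis set. The last single point assigns the saddle point a barrier that comes to 36.3 kcal/mol in electronic energy above the reactant at its lowest located minimum at ωB97M-V/def2-TZVP//B3LYP-D3(BJ)/def2-SVP in the gas phase. For the two ends of the step, it assigns a reaction energy of -7.9 kcal/mol in electronic energy between the reactant and the product, each at its lowest located minimum at ωB97M-V/def2-TZVP//B3LYP-D3(BJ)/def2-SVP in the gas phase. In electronic energy in the gas phase, the change from B3LYP-D3(BJ)/def2-SVP to ωB97M-V/def2-TZVP//B3LYP-D3(BJ)/def2-SVP moves the barrier, counted from the reactant at its lowest located minimum, by 0.6 kcal/mol: the two values count as about the same.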